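A: Take `C[C:6]1=[C:7](C=O)[C:9](=[O:1])[C:4](=[O:5])[O:8]1>>C[C:6]([C:7](C=O)=[C:9]=[O:1])=[O:8].[C-:4]#[O+:5]`. On sight the forecaster thought that C4 would leave the ring with O5 as carbon monoxide.

B: Before the reasoning, what exactly is drawn?

A: The step drawn here, read from left to right, is a loss of carbon monoxide from a furan-2,3-dione to an alpha-oxoketene.

B: Walk me through the atoms.

A: The reactant `C[C:6]1=[C:7](C=O)[C:9](=[O:1])[C:4](=[O:5])[O:8]1` is a five-membered ring. Its ring runs O8, C6, C7, C9, C4 and back to O8. C4 carries O5, C9 carries O1, C6 carries the methyl group and C7 carries the formyl group. Two bonds break, O8-C4 and C4-C9. O8-C6 rises to a double bond and becomes the acetyl carbonyl. C9-C7 rises to a double bond and gives the ketene end, while C7-C6 drops to a single bond.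

B: What did the forecaster make of the height of the climb?

A: The forecaster reasoned that losing the weak bond between two adjacent carbonyl carbons would push the step forward. It reasoned that forming the very stable triple bond of carbon monoxide would push the same way. It also expected the formyl and methyl groups to stabilise the emerging ketene and to lower the barrier somewhat.

B: And the two breaking bonds?

A: The forecaster judged C4-C9 to be the weak link because it joins two carbonyl carbons. It expected that bond to be far advanced at the transition state. It expected O8-C4 to be lengthened but unbroken, since O8 should keep a partial bonding relation to C4 until the carbon monoxide drifted away.

B: What look did that give the transition state?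

A: The forecaster concluded that the transition state would be central, roughly midway between ring and open chain.

B: Now the calculation. What is the footing for its energies?

A: Here energies are given in electronic energy at M06-2X/def2-TZVP//B3LYP-D3(BJ)/def2-SVP in the gas phase, unless something else is named, and a barrier is counted from the minimum at the reactant end of the path.

B: How high is the climb, then?

A: For this step the calculation gives a barrier in electronic energy above the minimum at the reactant end of the path at M06-2X/def2-TZVP//B3LYP-D3(BJ)/def2-SVP in the gas phase that comes to 26.0 kcal/mol. The blind forecast of 28.0 kcal/mol for the barrier in electronic energy above the minimum at the reactant end of the path at M06-2X/def2-TZVP//B3LYP-D3(BJ)/def2-SVP in the gas phase came out 2.0 kcal/mol too high, which counts as a hit.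

B: And between the two ends of the path?

A: The same path carries an 11.4 kcal/mol reaction energy in electronic energy between the minima at the two ends of the path at M06-2X/def2-TZVP//B3LYP-D3(BJ)/def2-SVP in the gas phase.

B: Let us have the carbon-oxygen bond that breaks.

A: The optimised ring has O8-C4 measuring 1.40 Å at the reactant end of the path, and the saddle point has O8-C4 measuring 2.14 Å at the transition state. The forecast of 1.72 Å for O8-C4 came out 0.42 Å too short.

B: The carbon-carbon bond?

A: The computed path takes it from C4-C9 measuring 1.56 Å at the reactant end of the path to C4-C9 measuring 2.16 Å at the transition state. The forecast of 2.05 Å for C4-C9 came out 0.11 Å too short, which counts as a hit.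

B: How is the charge distributed on the atoms around the departing carbon?

A: A word on the terms: the bond orders are of Wiberg's kind, in the IAO basis and the charges are IAO charges, at B3LYP-D3(BJ)/def2-SVP. The ring has C4 with a charge of 0.47 e at the reactant end of the path, and the saddle point has C4 with a charge of 0.25 e at the transition state. On the ring oxygen the pair is O8 with a charge of -0.30 e at the reactant end of the path and O8 with a charge of -0.39 e at the transition state. On the neighbouring carbon the pair is C9 with a charge of 0.30 e at the reactant end of the path and C9 with a charge of 0.45 e at the transition state.

B: What do the bonds of the saddle point look like?

A: The two breaking bonds appear as O8-C4 with a bond order of 0.20 and C4-C9 with a bond order of 0.30. The skeleton has O8-C6 with a bond order of 1.68, along with C9-C7 with a bond order of 1.39. The same structure has C7-C6 with a bond order of 1.09. The two carbonyl ends show C4-O5 with a bond order of 2.43 and C9-O1 with a bond order of 2.01.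

B: And how far have the breaking bonds come?

A: O8-C4 has made 80% of its change in bond order, and C4-C9 has made 66% of its change in bond order. Along the path C4-C9 lags behind O8-C4, with a synchronicity of 0.90 at the transition state. The path has a single stage. On average the two breaking bonds stand at 73% of their change in bond order at the transition state. The blind forecast that the transition state would be central does not hold: the transition state is late.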